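`C[CH:9]=[N+:7]=[N-:6].C[C:4]#[C:8]C1CCC1`

What stays the same has to be settled before anything else. Both reactions start from `C[CH:9]=[N+:7]=[N-:6]`, and in both its C9 and N6 ends attack a triple bond between C4 and C8, with a methyl group on C4. Two bonds form in each reaction, C9-C4 and N6-C8, while C9-N7 drops to a single bond and C4-C8 to a double bond. The drawn product in both has a ring of five atoms: C9, N7, N6, C8 and C4.

What differs is the group on C8. One partner is `C[C:4]#[C:8]C1CCC1`, with a cyclobutyl group, and the other is `C[C:4]#[C:8]C(F)F`, with a difluoromethyl group. The reactions as drawn are `C[CH:9]=[N+:7]=[N-:6].C[C:4]#[C:8]C1CCC1>>C[C@@H:9]1[N:7]=[N:6][C:8](C2CCC2)=[C:4]1C` and `C[CH:9]=[N+:7]=[N-:6].C[C:4]#[C:8]C(F)F>>C[C@H:9]1[N:7]=[N:6][C:8](C(F)F)=[C:4]1C`. C8 is itself an atom that gains a bond, N6-C8, and the varied group sits directly on it.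

That leaves three things to find out. Does this one change alter the barrier? Does it alter the new bond on C8, or the other new bond at C4? Does it reach the end of the step?

An energy can only be judged once its terms are clear. Unless something else is named, an energy here is an electronic energy at ωB97M-V/def2-TZVP on geometries from B3LYP-D3(BJ)/def2-SVP in the gas phase and a barrier is counted from the complex of the two partners. In the calculation, going from the difluoromethyl member to the cyclobutyl member raises the barrier in electronic energy above the complex of the two partners at ωB97M-V/def2-TZVP//B3LYP-D3(BJ)/def2-SVP in the gas phase by 3.8 kcal/mol, from 17.0 kcal/mol to 20.8 kcal/mol.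

An energy alone leaves the structures open, and the saddle points have to be inspected. Does N6-C8, on the carbon that carries the group, stand at a different distance or stage in the two members? And does C9-C4, across the triple bond? Asking how far a bond has come needs a measure. By bond order is meant the Wiberg bond order in the IAO basis, at B3LYP-D3(BJ)/def2-SVP. Set the two saddle points side by side, and the two members are about the same in the C9-C4 distance, the N6-C8 distance, the share of its change in bond order that C9-C4 has made and the share of its change in bond order that N6-C8 has made, all at the transition state.

Where on the path do these saddle points stand? The transition state is early in both members.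

Where does each step end, once the ring is closed? The reaction energy in electronic energy between the minima at the two ends of the path at ωB97M-V/def2-TZVP//B3LYP-D3(BJ)/def2-SVP in the gas phase for the cyclobutyl member, -53.4 kcal/mol, is higher than that for the difluoromethyl member, -56.8 kcal/mol.

A sceptic also asks how far the effect hangs on the level, and the reader can set the two barriers above beside the two from the level of the geometries. The cyclobutyl reaction has a barrier for the cyclobutyl member of 19.0 kcal/mol in electronic energy above the complex of the two partners at B3LYP-D3(BJ)/def2-SVP in the gas phase. The difluoromethyl reaction has a barrier for the difluoromethyl member of 15.5 kcal/mol in electronic energy above the complex of the two partners at B3LYP-D3(BJ)/def2-SVP in the gas phase.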